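Start with the drawing: `O=[N+]([O-])c1ccc(-c2cccc(-[c:9]3[o:8][c:7](=O)[s:6][n:5]3)c2)cc1>>O=[C:7]=[O:8].O=[N+]([O-])c1ccc(-c2cccc([C:9]#[N+:5][S-:6])c2)cc1`. C9 carries a benzene ring, and that ring bears a nitrophenyl group at its meta position. C7 carries the carbonyl oxygen and stands between O8 and S6. N5 and S6 carry no groups. The heterocycle has five ring atoms.

The step drawn here, read from left to right, is a loss of carbon dioxide from a 1,3,4-oxathiazol-2-one to a nitrile sulfide.

The bonds that break are C9-O8 and S6-C7. C7 and O8 leave with the carbonyl oxygen as carbon dioxide, while C9, N5 and S6 stay on the biaryl as the nitrile sulfide.

What would a chemist make of this before any calculation? The forecaster reasoned that two sigma bonds must stretch at once. It also reasoned that the ring's stabilisation must go before carbon dioxide pays anything back. The forecaster thought the aryl group on C9 would spread the charge of the new dipole and ease the barrier. The forecaster thought the remote nitrophenyl group would matter little. For the overall balance, the forecaster reasoned that carbon dioxide would pay back a lot. It thought the nitrile sulfide would be a high-energy dipole with a weak nitrogen-sulfur bond. It concluded that the step would cost energy overall.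

Now the numbers. Unless something else is named, an energy here is an electronic energy at ωB97M-V/def2-TZVP on geometries from B3LYP-D3(BJ)/def2-SVP in the gas phase, and a barrier is counted from the reactant at its lowest located minimum.

In the calculation, the ring faces a 42.0 kcal/mol barrier in electronic energy above the reactant at its lowest located minimum at ωB97M-V/def2-TZVP//B3LYP-D3(BJ)/def2-SVP in the gas phase. The blind forecast of 31.0 kcal/mol for the barrier in electronic energy above the reactant at its lowest located minimum at ωB97M-V/def2-TZVP//B3LYP-D3(BJ)/def2-SVP in the gas phase came out 11.0 kcal/mol too low.

Zero-point energy comes in with a 39.9 kcal/mol barrier in electronic energy with zero-point energy above the reactant at its lowest located minimum at ωB97M-V/def2-TZVP//B3LYP-D3(BJ)/def2-SVP in the gas phase. Enthalpy gives a 40.4 kcal/mol barrier in enthalpy above the reactant at its lowest located minimum at ωB97M-V/def2-TZVP//B3LYP-D3(BJ)/def2-SVP in the gas phase.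

What goes into a rate is the gap of activation between the starting material and the saddle point, with heat and motion counted in. The harmonic treatment gives a 38.7 kcal/mol barrier in free energy (harmonic, 1 atm) above the reactant at its lowest located minimum at ωB97M-V/def2-TZVP//B3LYP-D3(BJ)/def2-SVP in the gas phase. The treatment of the low modes comes next, with a 39.1 kcal/mol barrier in free energy (low modes after Grimme, 1 atm) above the reactant at its lowest located minimum at ωB97M-V/def2-TZVP//B3LYP-D3(BJ)/def2-SVP in the gas phase. For the other standard state, the harmonic treatment gives a 38.7 kcal/mol barrier in free energy (harmonic, 1 M) above the reactant at its lowest located minimum at ωB97M-V/def2-TZVP//B3LYP-D3(BJ)/def2-SVP in the gas phase, and the low-mode treatment gives a 39.1 kcal/mol barrier in free energy (low modes after Grimme, 1 M) above the reactant at its lowest located minimum at ωB97M-V/def2-TZVP//B3LYP-D3(BJ)/def2-SVP in the gas phase.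

The count can also start elsewhere. From the end of the path itself, the step has a 41.9 kcal/mol barrier in electronic energy above the minimum at the reactant end of the path at ωB97M-V/def2-TZVP//B3LYP-D3(BJ)/def2-SVP in the gas phase.

That leaves where the step leads. The path has a reaction energy in electronic energy between the minima at the two ends of the path at ωB97M-V/def2-TZVP//B3LYP-D3(BJ)/def2-SVP in the gas phase that comes to 17.7 kcal/mol. The same path also has a reaction energy in electronic energy between the minima at the two ends of the path at B3LYP-D3(BJ)/def2-SVP in the gas phase that comes to 8.5 kcal/mol. The fragments have a reaction energy in electronic energy between the separate, relaxed molecules of the two sides at ωB97M-V/def2-TZVP//B3LYP-D3(BJ)/def2-SVP in the gas phase that comes to 22.4 kcal/mol. The blind forecast of 6.0 kcal/mol for the reaction energy in electronic energy between the separate, relaxed molecules of the two sides at ωB97M-V/def2-TZVP//B3LYP-D3(BJ)/def2-SVP in the gas phase came out 16.4 kcal/mol too low.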